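The forecaster could see the structures and the bonds that change, and it could see no computed number at all. The drawing it had was this: `[Cl:5][C:8][Cl:7].CN(C)C(=O)[C:6]#[C:2]C(F)(F)F>>CN(C)C(=O)[C:6]1=[C:2](C(F)(F)F)[C@:8]1([Cl:5])[Cl:7]`. As drawn, from left to right, this step is an addition of a singlet carbene to an alkyne (a cyclopropene forms). Partner A is `[Cl:5][C:8][Cl:7]`, which bears Cl5, Cl7 and C8, and partner B is `CN(C)C(=O)[C:6]#[C:2]C(F)(F)F`, which bears C2 and C6. In partner B the dimethylamide group stands on C6 and the trifluoromethyl group on C2, with a triple bond between those two carbons. C8 carries Cl5 and Cl7. The two bonds that form are C8-C6 and C8-C2. The product as drawn has a three-membered ring with a double bond in it.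

The forecaster reasoned that C8 would use its empty orbital to take electron density from the triple bond. It judged that both groups on the triple bond would draw density away and leave a poor donor. It concluded that this carbene should have to climb a real barrier from the separated molecules. The forecaster mistakenly argued that conjugation with the carbonyl would gather the filled density on C2, when such conjugation in fact draws density away from that carbon. On the forecaster's premise, C8 should lean toward C2, and the distance to C6 should stay the wider of the two. Both new bonds should still be long at the transition state beside the final ring bonds. The forecaster expected the triple bond to stretch only slightly. The transition state should then lie early on the path.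

Turning to the computed path, what follows is electronic energy at B3LYP-D3(BJ)/def2-TZVP on geometries from B3LYP-D3(BJ)/def2-SVP in the gas phase wherever nothing else is named, with each barrier counted from the separated molecules. The saddle point comes with a barrier in electronic energy above the complex of the two partners at B3LYP-D3(BJ)/def2-TZVP//B3LYP-D3(BJ)/def2-SVP in the gas phase that comes to 1.8 kcal/mol. The same saddle point also comes with a barrier in electronic energy above the separated molecules at B3LYP-D3(BJ)/def2-TZVP//B3LYP-D3(BJ)/def2-SVP in the gas phase that comes to -2.1 kcal/mol. The blind forecast of 10.0 kcal/mol for the barrier in electronic energy above the separated molecules at B3LYP-D3(BJ)/def2-TZVP//B3LYP-D3(BJ)/def2-SVP in the gas phase came out 12.1 kcal/mol too high. The separated molecules first bind to a complex that lies 3.9 kcal/mol below them; the saddle point lies above that complex and below the separated molecules: hence the minus sign. The ring closure as a whole comes with a -63.1 kcal/mol reaction energy in electronic energy between the separate, relaxed molecules of the two sides at B3LYP-D3(BJ)/def2-TZVP//B3LYP-D3(BJ)/def2-SVP in the gas phase. Getting the two partners into their saddle-point shapes has a cost: the electronic distortion energy of partner B at B3LYP-D3(BJ)/def2-SVP in the gas phase, 2.4 kcal/mol, is larger than that of partner A, 0.1 kcal/mol. Set against that cost stands an electronic interaction energy of -7.3 kcal/mol between the two distorted partners at the transition state at B3LYP-D3(BJ)/def2-SVP in the gas phase.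

Now the two new bonds, one at a time. The product carries C8-C6 measuring 1.48 Å at the product end of the path, and the optimised saddle point has C8-C6 measuring 2.76 Å at the transition state. The forecast of 2.60 Å for C8-C6 came out 0.16 Å too short. The other ring bond appears in the product as C8-C2 measuring 1.45 Å at the product end of the path, and the saddle point has C8-C2 measuring 2.35 Å at the transition state. The forecast of 2.20 Å for C8-C2 came out 0.15 Å too short, which counts as a hit.

The next question is the bonding itself, and here bond orders are Wiberg bond orders in the IAO basis and charges are IAO charges, at B3LYP-D3(BJ)/def2-SVP. The saddle point has C8-C6 with a bond order of 0.13 at the transition state, next to C8-C2 with a bond order of 0.17. C8-C6 has made 12% of its change in bond order, and C8-C2 has made 15% of its change in bond order. The alkyne bond and the two carbon-chlorine bonds appear as C6-C2 with a bond order of 2.59, Cl5-C8 with a bond order of 1.23 and C8-Cl7 with a bond order of 1.32. Back at the two ring bonds, on average the two forming bonds stand at 14% of their change in bond order. The blind forecast that the transition state would be early holds: this is an early transition state.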